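Here is the step as drawn: `C=C(C)[C:8](N)([C-:5]=[NH2+:4])[O:2]C>>C=C(C)/[C:8](N)=[C:5](/[O:2]C)[NH2:4]`.

The forecaster's first thought was that the methoxy group would swing across from C8 to C5. The forecaster pictured C5 as a carbene. It reasoned that the lone pair on N4 would be donated into the empty orbital of C5. Two effects should pull against each other on the height of the barrier. The forecaster argued that the lone pairs on O2 could bridge the two carbons, and that such a bridge would make the shift cheap. The forecaster reasoned that the amino group on C5 would saturate the acceptor orbital the oxygen needs. It mistakenly thought the amino group on C8 would make C8 reluctant to give up electron density through the breaking bond, when in fact that group is a lone-pair donor and makes this easier. The forecaster concluded that the barrier would come from the balance of these two pulls.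

Then the look of the saddle point. The forecaster expected the oxygen to bridge in a balanced way. The forecaster concluded that the transition state would be central. C8-O2 should be stretched only modestly beyond a single bond. C5-O2 should be substantially formed and still long. It guessed a length for each of these two bonds from that bridged picture.

Now I go back to the drawing and commit to what it shows. C8 carries O2, an amino group and the alkene branch. C5 is joined to C8 and to N4. C5 has a formal minus charge. N4 has a formal plus charge. Neither drawn structure has a ring. The methyl group stays on O2 and travels with it. C8-O2 breaks. C5-O2 forms. C5-N4 drops to a single bond. C5-C8 rises to a double bond. O2, C5 and C8 make a three-atom ring during the shift. C5-N4 lies outside that ring.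

I want numbers now, and energies come first. What follows is electronic energy at ωB97M-V/def2-TZVP on geometries from B3LYP-D3(BJ)/def2-SVP in the gas phase wherever nothing else is named, with each barrier counted from the minimum at the reactant end of the path. How does the whole step balance? I get a reaction energy of -31.4 kcal/mol in electronic energy between the minima at the two ends of the path at ωB97M-V/def2-TZVP//B3LYP-D3(BJ)/def2-SVP in the gas phase. How high is the climb on the way there? The calculation gives a barrier in electronic energy above the minimum at the reactant end of the path at ωB97M-V/def2-TZVP//B3LYP-D3(BJ)/def2-SVP in the gas phase that comes to 36.3 kcal/mol. The blind forecast of 18.0 kcal/mol for the barrier in electronic energy above the minimum at the reactant end of the path at ωB97M-V/def2-TZVP//B3LYP-D3(BJ)/def2-SVP in the gas phase came out 18.3 kcal/mol too low.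

Next I take the geometry, one bond at a time. On the bond that goes, I begin from C8-O2 at 1.43 Å at the reactant end of the path. For the new bond, the path closes with C5-O2 at 1.37 Å at the product end of the path. What I want are the two lengths at the top of the climb. The optimised structure has C5-O2 at 1.82 Å at the transition state. The forecast of 1.95 Å for C5-O2 came out 0.13 Å too long, which counts as a hit. For the other bond I find C8-O2 at 2.06 Å. The forecast of 1.80 Å for C8-O2 came out 0.26 Å too short.

Lengths alone leave me short of the electrons, so I count bonds. By bond order is meant the Wiberg bond order in the IAO basis, by charge the IAO charge, at B3LYP-D3(BJ)/def2-SVP. The two bonds that carry the shift come with C5-O2 with a bond order of 0.51 at the transition state and C8-O2 with a bond order of 0.24. The two bonds between the heavy atoms of the core come with C5-N4 with a bond order of 1.33 and C5-C8 with a bond order of 1.12.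

What motion carries the system over the top? The search ends on a structure with a single imaginary frequency of 391i cm-1. In that mode, C5-O2 makes up 72% of the stretching of the two forming and breaking bonds in the imaginary mode. Its partner fills the remainder: C8-O2 makes up 28% of the stretching of the two forming and breaking bonds in the imaginary mode.

How many stages are there? The path has a single stage. In what sequence do the two bonds move? Along the path C8-O2 changes before C5-O2. The shift runs with a synchronicity of 0.77 at the transition state.

How far has each bond come? C5-O2 has made 48% of its change in bond order at the transition state. For its partner, C8-O2 has made 77% of its change in bond order. The two forming and breaking bonds have made 63% of their change in bond order on average. The blind forecast that the transition state would be central does not hold: the saddle point is late.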